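I take the drawing as it stands: `CC[C:5](C)=[N+:8]=[N-:6].N#CC[C:9]#[CH:7]>>CC[C@:5]1(C)[N:8]=[N:6][C:9](CC#N)=[CH:7]1`. C5 carries an ethyl group and a methyl group and is doubly bonded to N8. N8 bears the formal plus charge, and N6, at the end of that chain, bears the formal minus charge. In the other molecule C7 is the alkyne end and holds a hydrogen. C9 holds a methylene group, and that methylene carries the cyano group.

Now the connections on the right. C5 is joined to C7, and N6 is joined to C9. So two bonds form: C5-C7 and N6-C9. C5-N8 drops to a single bond. C7-C9 is drawn triple on the left and double on the right. The product holds a ring of five atoms: C5, N8, N6, C9 and C7. C5 keeps its ethyl and methyl groups.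

The step drawn here, read from left to right, is a 1,3-dipolar cycloaddition of a diazo compound to an alkyne.

At the saddle point the reacting atoms form a ring of five atoms. Two questions are open. How high does that saddle point stand above the separated molecules? And how far does the number differ from one level to the next?

I need a level and a zero now. Here the level is B3LYP-D3(BJ)/def2-SVP in the gas phase, energies are told in electronic energy and a barrier is measured from the separated molecules, save where something else is named. The saddle point and the minima on both sides were optimised at B3LYP-D3(BJ)/def2-SVP, and every other level I use is a single point on those geometries.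

I begin with the geometry's own level. The calculation gives a barrier that comes to 5.7 kcal/mol in electronic energy above the separated molecules at B3LYP-D3(BJ)/def2-SVP in the gas phase. For the whole step I have a reaction energy that comes to -60.7 kcal/mol in electronic energy between the separate, relaxed molecules of the two sides at B3LYP-D3(BJ)/def2-SVP in the gas phase.

Now I change the basis set and take B3LYP-D3(BJ)/def2-TZVP. The step has a barrier that comes to 7.9 kcal/mol in electronic energy above the separated molecules at B3LYP-D3(BJ)/def2-TZVP//B3LYP-D3(BJ)/def2-SVP in the gas phase. Its two sides are separated by a reaction energy that comes to -56.0 kcal/mol in electronic energy between the separate, relaxed molecules of the two sides at B3LYP-D3(BJ)/def2-TZVP//B3LYP-D3(BJ)/def2-SVP in the gas phase. How far is that barrier from my starting figure? Set against B3LYP-D3(BJ)/def2-SVP, B3LYP-D3(BJ)/def2-TZVP//B3LYP-D3(BJ)/def2-SVP raises the barrier, counted from the separated molecules, by 2.2 kcal/mol; both barriers are in electronic energy in the gas phase.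

I turn to a different name, ωB97X-D/def2-SVP, which keeps the basis set of my starting level. I get a barrier that comes to 8.5 kcal/mol in electronic energy above the separated molecules at ωB97X-D/def2-SVP//B3LYP-D3(BJ)/def2-SVP in the gas phase. The whole step comes out with a reaction energy that comes to -66.8 kcal/mol in electronic energy between the separate, relaxed molecules of the two sides at ωB97X-D/def2-SVP//B3LYP-D3(BJ)/def2-SVP in the gas phase. What is the shift here? Set against B3LYP-D3(BJ)/def2-SVP, ωB97X-D/def2-SVP//B3LYP-D3(BJ)/def2-SVP raises the barrier, counted from the separated molecules, by 2.8 kcal/mol; both barriers are in electronic energy in the gas phase.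

I stay with that name and change the basis set. Computed on the same structures, the step has a barrier that comes to 9.0 kcal/mol in electronic energy above the separated molecules at ωB97X-D/6-311+G(d,p)//B3LYP-D3(BJ)/def2-SVP in the gas phase. For the two sides I note a reaction energy that comes to -64.6 kcal/mol in electronic energy between the separate, relaxed molecules of the two sides at ωB97X-D/6-311+G(d,p)//B3LYP-D3(BJ)/def2-SVP in the gas phase. And the shift? Set against B3LYP-D3(BJ)/def2-SVP, ωB97X-D/6-311+G(d,p)//B3LYP-D3(BJ)/def2-SVP raises the barrier, counted from the separated molecules, by 3.3 kcal/mol; both barriers are in electronic energy in the gas phase.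

One level remains, M06-2X/def2-TZVP. Here the step has a barrier that comes to 10.2 kcal/mol in electronic energy above the separated molecules at M06-2X/def2-TZVP//B3LYP-D3(BJ)/def2-SVP in the gas phase. Across the whole step I write down a reaction energy that comes to -59.1 kcal/mol in electronic energy between the separate, relaxed molecules of the two sides at M06-2X/def2-TZVP//B3LYP-D3(BJ)/def2-SVP in the gas phase. How far does this barrier stand from my starting figure? Set against B3LYP-D3(BJ)/def2-SVP, M06-2X/def2-TZVP//B3LYP-D3(BJ)/def2-SVP raises the barrier, counted from the separated molecules, by 4.5 kcal/mol; both barriers are in electronic energy in the gas phase.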